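`CN(C)C(=O)[C@@:4](C)([CH3:9])[O:5][CH:6]=[O:8]`

Begin with the ring of six reacting atoms at the saddle point, and read its members, H9, O8, C6, O5, C4 and C9, off the labelled reaction: `CN(C)C(=O)[C@@:4](C)([CH3:9])[O:5][CH:6]=[O:8]>>CN(C)C(=O)[C:4](C)=[CH2:9].[O:5]=[CH:6][OH:8]`. The step drawn here, read from left to right, is an ester pyrolysis (syn elimination of an acid from a carboxylic or carbonic ester).

What is the starting molecule? You are looking at `CN(C)C(=O)[C:4](C)([CH3:9])[O:5][CH:6]=[O:8]`, a formate ester in which O5 links the formyl carbon C6 to C4. What does C4 carry? It has four groups and no hydrogen: O5, the carbonyl carbon of a dimethylamide group, and two methyl groups. The labels mark the carbon of one methyl group as C9, and H9 is one of the three hydrogens on C9. The other methyl group and the dimethylamide group carry no reacting label. And C6? It bears one hydrogen, the single bond to O5 and a double bond to O8, the carbonyl oxygen of the formyl group.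

How many bonds change? Six: one forms, two break, and three change their order. Start with the hydrogen. H9-C9 breaks and H9-O8 forms, which moves H9 from the methyl carbon to the carbonyl oxygen. Now look at the ester link. C4-O5 breaks, and one molecule becomes two.

What becomes of the carbon end? C9-C4 rises to a double bond, which makes C9 a methylene end in `[CH2:9]=[C:4](C)C(=O)N(C)C`, and C4 keeps its methyl group and its dimethylamide group. And the formyl end? O5-C6 rises to a double bond and C6-O8 drops to a single bond, and O8 now bears the former H9, which gives you formic acid, `O=CO`.

Both barriers count from the reactant at its lowest located minimum, at B3LYP-D3(BJ)/def2-SVP, with geometries and harmonic frequencies of that level, as an ideal gas at 298.15 K and 1 atm; in this class one molecule passes through the saddle point. A Gibbs free energy of activation adds to the electronic barrier the changes in zero-point energy, thermal enthalpy and, times minus the temperature, entropy. This reaction's barrier: 40.8 kcal/mol in electronic energy, 36.2 kcal/mol in free energy; the correction is -4.6 kcal/mol. By itself the entropy term is -0.4 kcal/mol: on one molecule's way to the saddle point, translation and nearly all rotation stay as they were. 208 reactions of the class are counted: their median correction is -4.8 kcal/mol, and four of five run from -5.8 kcal/mol to -3.8 kcal/mol; here it lies inside that range. For a further reaction of the class: its electronic barrier less 4.8 kcal/mol, margin 1.0 kcal/mol: enough in at least four of five counted reactions. For this reaction the median correction gives 36.0 kcal/mol, the computed barrier 36.2 kcal/mol: a gap of 0.2 kcal/mol, inside the margin.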